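What would a reader make of `CC(=O)[NH:1][CH2:6][CH2:2]C>>CC(=O)[NH+:1]=[CH-:6].C[CH3:2]` with nothing but the drawing to go on? The forecaster saw a step in which one carbon gives up two of its substituents. It reasoned that C6 would hand over both its ethyl group and H6, and that these two would join as ethane. The forecaster pictured what remains as a divalent carbon supported by its nitrogen neighbour. Read backwards, the forecaster thought, the step would be the insertion of that carbon into a carbon-hydrogen bond of ethane.

How high should the barrier be? The forecaster argued that two strong bonds would be traded for only one new bond, so the products should be costly to reach. It reasoned that N1 would support C6, but that the acetyl group would compete for the nitrogen lone pair. The forecaster assumed that the back reaction would need a barrier of its own, and it reasoned that the forward barrier would be the cost of the products plus that extra climb.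

What should the saddle point look like? The forecaster reasoned that so costly a step should have a late transition state. It expected H6 to be shared between the two carbons, and it guessed that C2-H6 would be the shorter of the two contacts to hydrogen.

So much can be argued from a drawing. As drawn, C2-C6 breaks, C6-H6 breaks and C2-H6 forms, and the reacting atoms C2, C6 and H6 make a ring of three atoms at the transition state. What has to be known next is whose numbers are to be trusted, and of what kind they are.

The saddle point and the energies at B97-D3/def2-mSVP are those of the data set of Grambow, Pattanaik and Green: electronic energies with zero-point energy in the gas phase, each side as the set optimised it, the molecules of a side together as one complex. The set checked that the motion of the imaginary mode fits the bonds that change and reports no path followed down from the saddle point. Bond orders (Wiberg, IAO basis) and IAO charges are ours, at B3LYP-D3(BJ)/def2-SVP on the set's geometries, as is any energy named at that level.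

Is the stationary point a saddle point at all? The vibrational analysis shows a single imaginary frequency of 884i cm-1.

Where does H6 stand between its two carbons? The yardsticks are C6-H6 measuring 1.10 Å in the reactant and C2-H6 measuring 1.10 Å in the products' complex. For the new bond, the optimised saddle point has C2-H6 measuring 1.38 Å at the transition state. On this forming bond: the forecast of 1.30 Å for C2-H6 is 0.08 Å shorter than the calculated value and counts as a hit. The old bond to hydrogen comes next, and the same structure has C6-H6 measuring 1.24 Å. The forecast of 1.40 Å for C6-H6 is 0.16 Å longer than the calculated value. Set side by side, C6-H6 at the transition state, 1.24 Å, is shorter than C2-H6, 1.38 Å. The forecaster's guess that C2-H6 would be the shorter of the two contacts does not hold.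

What of the carbon-carbon bond? The calculation finds C2-C6 measuring 1.54 Å in the reactant and C2-C6 measuring 2.38 Å at the transition state. Lengths alone do not say how much bonding is left, and the bond orders speak to that: the bond order of C2-C6 at the transition state, 0.47, is smaller than that of C6-H6, 0.57. The new bond shows a C2-H6 bond order of 0.37 at the transition state, and next to the reacting ring stands a C6-N1 bond order of 1.27.

Does charge collect on the carbons? The analysis assigns C6 with a charge of -0.13 e in the reactant and C6 with a charge of -0.26 e at the transition state. For the ethyl carbon it assigns C2 with a charge of -0.23 e in the reactant and C2 with a charge of -0.32 e at the transition state.

How high, then? The energies of the data set include a 64.5 kcal/mol reaction energy. For the way back there is a reverse barrier of 9.0 kcal/mol above the products' complex. In the forward direction the result is a barrier above the reactant that comes to 73.5 kcal/mol. Against that number, the blind forecast of 95.0 kcal/mol for the barrier lies 21.5 kcal/mol over the calculated value.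

How far has each bond come at the saddle point? Bond by bond: C2-H6 stands at 39% of its change in bond order at the transition state, C6-H6 stands at 40% of its change in bond order, and C2-C6 stands at 54% of its change in bond order. On average the three forming and breaking bonds stand at 44% of their change in bond order, and the same analysis yields a synchronicity of 0.89 at the transition state. As to where the saddle point lies between the two sides, the blind forecast that the transition state would be late does not hold: this is a central transition state.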